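The forecaster saw only drawn structures: the reactant `[H]/N=C\OC`, the two products `C=O` and `C=N`, and which bonds change. It was also told the level of theory, the medium and what was asked. It saw no energy, no length and no optimised geometry. Everything it said about the saddle point had to be reasoned out from connectivity.

What do the structures themselves say? In the labelled reaction `[H]/N=[CH:5]\[O:7][CH3:2]>>[O:7]=[CH2:2].N=[CH2:5]` the oxygen O7 links the imine carbon C5 to the methyl carbon C2. H2 is one of the hydrogens on C2. One molecule becomes two. C5-H2 forms. C2-H2 breaks, and C5-O7 breaks as well. The reacting atoms H2, C2, O7 and C5 form a ring of four atoms at the transition state.

How high did the forecaster think the climb would be? The forecaster reasoned that a hydrogen crossing so small a ring has to pass through a sharply bent arrangement. It expected poor overlap for the new bond to C5. The forecaster thought that the old bond to hydrogen would have to be given up before the new one paid anything back. A step of this type should therefore cost much in its view, and it guessed a barrier accordingly.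

Where did it put the atoms? The forecaster pictured H2 on its way to C5 but still outside a normal bonding distance. The bond from C5 to O7 was expected to start as a short single bond and to be stretched at the saddle point. The forecaster assumed that the two small products would be less stable than the single reactant. It concluded that the transition state would lie late.

Now the optimised geometry, beginning with the travelling hydrogen. The saddle point has C5-H2 at 1.44 Å at the transition state, and the path ends with C5-H2 at 1.11 Å at the product end of the path. The blind forecast of 1.40 Å for C5-H2 at the transition state was 0.04 Å too short, which counts as a hit. On the side that H2 leaves, the path starts from C2-H2 at 1.10 Å at the reactant end of the path and reaches C2-H2 at 1.33 Å at the transition state.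

What of the link between C5 and O7? The calculation starts from C5-O7 at 1.35 Å at the reactant end of the path and finds C5-O7 at 1.93 Å at the transition state. On this distance: the forecast of 1.95 Å for C5-O7 was 0.02 Å too long, which counts as a hit.

What moves in the mode that carries the system over the top? The saddle point has a single imaginary frequency of 1317i cm-1. Within that mode C5-H2 makes up 58% of the stretching of the three forming and breaking bonds in the imaginary mode, and C2-H2 makes up 38% of the stretching of the three forming and breaking bonds in the imaginary mode. For the third bond, C5-O7 makes up 4% of the stretching of the three forming and breaking bonds in the imaginary mode.

How far has each bond come? A convention is needed here: bond orders are Wiberg bond orders in the IAO basis and charges are IAO charges, at B3LYP-D3(BJ)/def2-SVP. On that scale C5-H2 has made 38% of its change in bond order at the transition state, and C2-H2 has made 49% of its change in bond order. As for the bond to oxygen, C5-O7 has made 68% of its change in bond order. The neighbouring bond appears as C2-O7 with a bond order of 1.26. The oxygen goes from O7 with a charge of -0.33 e at the reactant end of the path to O7 with a charge of -0.54 e at the transition state. The methyl carbon goes from C2 with a charge of -0.19 e at the reactant end of the path to C2 with a charge of 0.01 e at the transition state.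

Where on the path does that place the saddle point? Over all of them, the three forming and breaking bonds have made 51% of their change in bond order on average, with a synchronicity of 0.84 at the transition state. Along the path the bonds change in one stage. The blind forecast that the transition state would be late does not hold: the saddle point is central.

The last question is the energy, which needs its own convention: unless something else is named, an energy here is an electronic energy at ωB97M-V/def2-TZVP on geometries from B3LYP-D3(BJ)/def2-SVP in the gas phase, and a barrier is counted from the minimum at the reactant end of the path. The two ends of the path are separated by a reaction energy in electronic energy between the minima at the two ends of the path at ωB97M-V/def2-TZVP//B3LYP-D3(BJ)/def2-SVP in the gas phase that comes to 22.5 kcal/mol. For the climb itself the calculation yields a barrier in electronic energy above the minimum at the reactant end of the path at ωB97M-V/def2-TZVP//B3LYP-D3(BJ)/def2-SVP in the gas phase that comes to 89.8 kcal/mol. Against that value, the blind forecast of 68.0 kcal/mol for the barrier in electronic energy above the minimum at the reactant end of the path at ωB97M-V/def2-TZVP//B3LYP-D3(BJ)/def2-SVP in the gas phase was 21.8 kcal/mol too low.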